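In the reaction `c1c(Nc2ccc(cc2)C(=O)N(C[CH:7]=[CH2:2])c2[c:4]c(ns2)-c2ccccc2)ncnc1>>c1(Nc2ccc(C(=O)N3C[CH:7][CH2:2][c:4]4c3snc4-c3ccccc3)cc2)ncncc1`, the radical centre C4 belongs to a five-membered ring of sulfur, nitrogen and three carbons. One neighbour of C4 is the ring carbon bearing a phenyl group; the other is the ring carbon bearing the amide nitrogen. That nitrogen carries a benzoyl group, with an amino-linked pyrimidine ring at its para position, and the allyl group, in which C7 is the inner alkene carbon and C2 the terminal methylene carbon. In kind, the step is an attack of an aryl radical on an allyl group that closes a six-membered ring. C2-C4 forms, and C2-C7 becomes single, leaving the radical centre on C7 in the product. The new ring holds the amide nitrogen, the allyl methylene carbon, C7, C2, C4 and the ring carbon that bears the amide nitrogen.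

How far apart do C2 and C4 stand at the saddle point? How much has C2-C7 stretched there? What is the barrier, and where does the step finish?

The allyl double bond has C2-C7 of length 1.32 Å at the start of the path. For the forming bond the computation finds a C2-C4 length of 2.33 Å in the transition state, alongside a C2-C7 distance of 1.35 Å at the saddle point. The new ring has C2-C4 measuring 1.50 Å at the path's product end and a C2-C7 distance of 1.49 Å at the product end.

For the energies, gas-phase free energy (low modes after Grimme, at 298 K and 1 atm) is meant, counted from the starting minimum. Both energies and geometries stem from a neural network potential named OrbMol v2. The ring closure has a barrier of 4.3 kcal/mol. The calculation closes the step with a reaction energy of -39.5 kcal/mol, between the minima at either end. The barrier belongs to one initial conformer. The potential mimics ωB97M-V in def2-TZVPD.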